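`C=C/[CH:2]=[N+:5](/C)[O-:7].CC[CH:1]=[S:9]`

Start with the ring of five atoms in which the bonds change: C2, N5, O7, C1 and S9. All five carry their labels in the reaction on the board: `C=C/[CH:2]=[N+:5](/C)[O-:7].CC[CH:1]=[S:9]>>C=C[C@H:2]1[N:5](C)[O:7][C@@H:1](CC)[S:9]1`. The step drawn here, read from left to right, is a 1,3-dipolar cycloaddition of a nitrone to a thiocarbonyl group.

Take the left side atom by atom. In `C=C/[CH:2]=[N+:5](/C)[O-:7]`, C2 carries the vinyl group and one hydrogen and is doubly bonded to N5. N5 carries the methyl group and a formal positive charge, and it is joined to O7, which carries a formal negative charge. In `CC[CH:1]=[S:9]`, C1 carries the ethyl group and one hydrogen and is doubly bonded to S9.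

Now read the right side, `C=C[C@H:2]1[N:5](C)[O:7][C@@H:1](CC)[S:9]1`, and compare. Two bonds form, C2-S9 and O7-C1. C2-N5 drops to a single bond, and S9-C1 drops to a single bond too. You now find C1 carrying O7, S9, the ethyl group and one hydrogen, and C2 carrying N5, S9, the vinyl group and one hydrogen. N5 sits between C2 and O7, and both formal charges are gone. The transition state is exo: the ethyl group on C1 points away from the dipole's middle atom, N5.

Two conventions hold for everything that comes next. The level is B3LYP-D3(BJ)/def2-SVP in the gas phase, the energies are given in electronic energy and a barrier is counted from the complex of the two partners, unless something else is named. The bond orders are of Wiberg's kind, in the IAO basis.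

Now walk along the path with me. The path has a single stage. Put your eye on the distance between C2 and S9 and on the one between O7 and C1: once 2% of the stretch of the path in which the bonds change lies behind, the electronic energy at B3LYP-D3(BJ)/def2-SVP in the gas phase has come to 0.9 kcal/mol above the complex of the two partners; C2-S9 measures 2.98 Å (bond order 0.06), O7-C1 measures 2.42 Å (0.13).

Where does the transition state lie? 46% of the stretch of the path in which the bonds change lies before the transition state. What do C2-S9 and O7-C1 measure at that spot? Once 46% of the stretch of the path in which the bonds change lies behind, the electronic energy at B3LYP-D3(BJ)/def2-SVP in the gas phase has come to 4.2 kcal/mol above the complex of the two partners; C2-S9 measures 2.58 Å (bond order 0.28), O7-C1 measures 1.92 Å (0.46). How high is the barrier there? The calculation finds a barrier that comes to 4.2 kcal/mol above the complex of the two partners, in electronic energy at B3LYP-D3(BJ)/def2-SVP in the gas phase. Beside it stands a barrier that comes to 4.7 kcal/mol above the complex of the two partners, in electronic energy at ωB97M-V/def2-TZVP//B3LYP-D3(BJ)/def2-SVP in the gas phase. Is this transition state early or late? At the transition state the two forming bonds stand, on average, at 37% of their change in bond order; under 40% counts as early and over 60% as late, so it is early; the per cent of the stretch measures something else, the place on the way.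

Now take C2-S9 and O7-C1 once again, on the other side of the transition state: once 98% of the stretch of the path in which the bonds change lies behind, the electronic energy at B3LYP-D3(BJ)/def2-SVP in the gas phase has come to 10.8 kcal/mol below the complex of the two partners; C2-S9 measures 2.01 Å (bond order 0.82), O7-C1 measures 1.47 Å (0.91). The path goes on beyond the point at 98% of that stretch: the energy there is still 2.3 kcal/mol above the minimum at the product end of the path. The step has a reaction energy of -13.1 kcal/mol between the minima at the two ends of the path, in electronic energy at B3LYP-D3(BJ)/def2-SVP in the gas phase.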